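Start with what the drawings alone can vouch for. Two lactones stand side by side, `CC(C)C[C:2]1=[CH:1][CH2:3][C:9](=O)[O:8][C@H:4]1C` and `C[C@H:4]1[O:8][C:9](=O)[CH2:3][CH:1]=[C:2]1C(=O)C(F)(F)F`. Each is a six-membered ring with one carbon-carbon double bond. In both, C3-C9 and C4-O8 break, C3-C1, C2-C4 and C9-O8 rise to double bonds, and C1-C2 drops to a single bond; carbon dioxide leaves and a diene remains. The one difference is the group on C2, isobutyl in one member and trifluoroacetyl in the other. C2 is neither end of a breaking bond; it stands next to C4, the carbon that parts from O8.

What should that group do to the barrier? The forecaster reasoned that stretching C4-O8 would leave positive character on the array C4-C2-C1. It expected the departing carboxylate fragment to carry the matching negative character. It expected the mildly donating alkyl group to ease the loosening of that bond. The forecaster thought the trifluoroacetyl group would pull electron density from the array and stiffen the bond that must break. The forecaster concluded that the isobutyl member should have the lower barrier, and it guessed a figure for the gap between the two.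

What follows is electronic energy at ωB97M-V/def2-TZVP on geometries from B3LYP-D3(BJ)/def2-SVP in the gas phase wherever nothing else is named, with each barrier counted from the reactant at its lowest located minimum. On the direction, the blind forecast that the isobutyl member would have the lower barrier holds: the barrier in electronic energy above the reactant at its lowest located minimum at ωB97M-V/def2-TZVP//B3LYP-D3(BJ)/def2-SVP in the gas phase for the trifluoroacetyl member, 43.7 kcal/mol, is higher than that for the isobutyl member, 42.2 kcal/mol. The blind forecast of 2.0 kcal/mol for the gap by which the isobutyl member would lie below the other, both barriers taken in electronic energy above the reactant at its lowest located minimum at ωB97M-V/def2-TZVP//B3LYP-D3(BJ)/def2-SVP in the gas phase, came out 0.5 kcal/mol too large, which counts as a hit. In the calculation, the barrier in electronic energy above the reactant at its lowest located minimum at ωB97M-V/def2-TZVP//B3LYP-D3(BJ)/def2-SVP in the gas phase of the isobutyl member lies 1.5 kcal/mol below that of the trifluoroacetyl member. Does that order depend on the level? The barrier in electronic energy above the reactant at its lowest located minimum at B3LYP-D3(BJ)/def2-SVP in the gas phase for the isobutyl member, 35.8 kcal/mol, is lower than that for the trifluoroacetyl member, 38.1 kcal/mol.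

Now the structures at the saddle point must be examined, one bond at a time. The charges are IAO charges and the bond orders are of Wiberg's kind, in the IAO basis, at B3LYP-D3(BJ)/def2-SVP. The group stands next to C4. What has to be known here is how long C4-O8 has become. C4-O8 at the transition state of the trifluoroacetyl member, 2.12 Å, is shorter than that bond at the transition state of the isobutyl member, 2.23 Å. And the other breaking bond, C3-C9? C3-C9 at the transition state of the trifluoroacetyl member, 1.87 Å, is longer than that bond at the transition state of the isobutyl member, 1.73 Å. Within each member, which of the two has come further? At the transition state of the trifluoroacetyl member, C3-C9 is less advanced than C4-O8, and at the transition state of the isobutyl member, C3-C9 is less advanced than C4-O8. Where on the path do these saddle points stand? The transition state is central in both members.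

What charge sits on C4, the carbon beside the group? The charge on C4 at the transition state of the isobutyl member, 0.06 e, is more negative than that at the transition state of the trifluoroacetyl member, 0.11 e. What of C3 and C9, the two ends of the other breaking bond? The charge on C3 at the transition state of the trifluoroacetyl member, -0.32 e, and that at the transition state of the isobutyl member, -0.32 e, are about the same. The charge on C9 at the transition state of the isobutyl member, 0.53 e, is more negative than that at the transition state of the trifluoroacetyl member, 0.56 e. Where does each step end? The reaction energy in electronic energy between the separate, relaxed molecules of the two sides at ωB97M-V/def2-TZVP//B3LYP-D3(BJ)/def2-SVP in the gas phase for the trifluoroacetyl member, 8.0 kcal/mol, is higher than that for the isobutyl member, 4.5 kcal/mol. One atom remains to be checked: what charge does O8 carry? The charge on O8 at the transition state of the trifluoroacetyl member, -0.42 e, is more positive than that at the transition state of the isobutyl member, -0.47 e. Does the charge on O8 at the transition state go along with the barrier here?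

In this pair the lower barrier in electronic energy above the reactant at its lowest located minimum at ωB97M-V/def2-TZVP//B3LYP-D3(BJ)/def2-SVP in the gas phase goes with the more negative charge on O8 at the transition state.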